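`c1ccc([C:6]2(c3ccccn3)[N:2]=[N:9][CH2:1][S:7]2)nc1`

C1-N9 and N2-C6 are the two bonds that have to break in `c1ccc([C:6]2(c3ccccn3)[N:2]=[N:9][CH2:1][S:7]2)nc1>>c1ccc([C-:6](c2ccccn2)[S+:7]=[CH2:1])nc1.[N:2]#[N:9]`. Every bond on the product side joins atoms already bonded on the reactant side.

As drawn, from left to right, this step is a loss of dinitrogen from a 2,5-dihydro-1,3,4-thiadiazole to a reactive thiocarbonyl ylide, which goes on to a thiirane in the Barton-Kellogg olefination.

What is the molecule on the left? It is a five-membered ring of two carbons, two adjacent nitrogens and one sulfur. The ring's one double bond joins N2 to N9, and the reactant carries no formal charge.

What sits at the two carbons that lose a bond to nitrogen? C1 is a methylene carbon with two hydrogens. C6 carries two pyridine rings, each attached through the ring carbon next to its nitrogen, and has no hydrogen.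

What stands on the right? Two molecules, and the nitrogen pair is one of them: `[N:2]#[N:9]`, in which N9-N2 rises to a triple bond.

What becomes of the rest? It is the second molecule, `c1ccc([C-:6](c2ccccn2)[S+:7]=[CH2:1])nc1`, an open chain of C1, S7 and C6 with the pyridine rings as its only rings. C1-S7 rises to a double bond.

Where do the formal charges lie? S7 bears a formal positive charge and C6 a formal negative charge, and the two cancel over the molecule, which is neutral like the reactant.

In this class one molecule becomes two; everything here is at B3LYP-D3(BJ)/def2-SVP in the gas phase, the geometries and harmonic frequencies too; both reaction energies are taken between the separate, relaxed molecules of the two sides, the reactant side's energy being taken off the product side's; free energies are for ideal gases at 298.15 K, each species at 1 atm. This step's reaction energy: 0.9 kcal/mol in electronic energy, -14.2 kcal/mol in free energy; the correction is -15.1 kcal/mol. -12.1 kcal/mol is the entropy term by itself: splitting one molecule into two trades vibration for translation and rotation; beside the entropy term stands -3.0 kcal/mol of zero-point energy and thermal enthalpy. For the 8,144 computed steps of whatever class in which one molecule becomes two, the largest with 24 non-hydrogen atoms, the corrections have their median at -15.1 kcal/mol; -17.1 kcal/mol to -13.3 kcal/mol holds four in five; without a class to go by, the estimate is the electronic reaction energy less 15.1 kcal/mol, give or take 2.0 kcal/mol. That margin comes from the steps counted, most of which lose a small molecule, and does not hold for every class: many steps that split a molecule take off about 18 kcal/mol. Narrowed to this class (31 counted steps) the median correction is -15.2 kcal/mol and four in five fall between -16.4 kcal/mol and -14.6 kcal/mol; this step's own correction lies inside that range. The reaction energy in free energy of a further step of this class is estimated by its electronic reaction energy less 15.2 kcal/mol, the margin being 1.2 kcal/mol, that range's farthest reach from its median; the margins told here describe the correction's spread, not the reaction energy's accuracy. For this step the coarser estimate, -14.2 kcal/mol, meets the computed value to the tenth. By the class's rule the estimate is 0.9 kcal/mol less 15.2 kcal/mol, or -14.3 kcal/mol: a gap of 0.1 kcal/mol to the computed -14.2 kcal/mol, inside that rule's margin of 1.2 kcal/mol; the nearer estimate is the coarser one.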